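The forecaster reasoned from the two opposite charges of the substrate and from the pyridone beside them. The step as drawn is `c1ncc(S(Nc2scnc2[C@@]([O-:1])([NH2+:7]CCC)OCC(F)(F)F)(=O)=O)cc1.[c:8]1(=[O:6])cccc[nH:9]1>>c1c(S(Nc2scnc2[C@@]([OH:1])([NH:7]CCC)OCC(F)(F)F)(=O)=O)cncc1.c1[c:8]([n:9]ccc1)[OH:6]`. The change drawn is a proton relay by way of 2-pyridone that turns a zwitterionic tetrahedral adduct into the neutral one. In the substrate, N7 bears a propyl group and the positive charge, and O1 bears the negative charge. Both stand on one carbon, which also carries the trifluoroethoxy group and a thiazole ring. In the pyridone, N9 bears H9 and C8 bears O6. Among the drawn changes, O1-H9 and H7-O6 form, and N7-H7 and N9-H9 break. In the products, N7 is neutral, O1 bears the former H9, and the second molecule is a hydroxypyridine with the former H7 on O6.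

The forecaster reasoned that the charges on O1 and N7 would be poorly stabilised in the gas phase. The trifluoroethoxy group and the electron-poor thiazole ring should reduce the basicity of O1 somewhat. The forecaster judged that O1 would remain a very strong base beside the pyridone nitrogen. The forecaster concluded that neutralising the charges would release more than enough energy to pay for the hydroxypyridine tautomer, which it mistook for the less favourable one; in the gas phase the free hydroxypyridine is slightly more stable than the pyridone. A strongly downhill step of this kind should have an early barrier. The forecaster expected the main cost to lie in reorganising the cyclic array of contacts and in stretching the bond to H9. It guessed a barrier from these costs. The forecaster reasoned that the driving force would be greatest at the alkoxide, so H9 should be the further advanced of the two protons. N9-H9 was expected to be clearly stretched from its usual length. H7 should stay closer to N7 than to O6. The forecaster pictured the H7-O6 contact as short and strong, and it expected no finished bond at the saddle point. The pyridone oxygen should become more basic as H9 departs.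

The energies and coordinates were taken from a neural network potential named OrbMol v2. Gas-phase electronic energy is meant, measured from the minimum on the reactant side; at the start of the path the molecules lie together as a single complex. The energy balance of the step is a reaction energy of 2.1 kcal/mol from the first minimum to the last, with the products still together as one complex. At this level and between these minima, the guess of a strongly downhill step did not hold. The calculation gives the step a 6.6 kcal/mol barrier. The blind forecast of 3.0 kcal/mol for the barrier ended up 3.6 kcal/mol too low. Just one starting conformer and arrangement of the partners was followed.

Now the bonds at the transition state. GFN2-xTB provided the bond orders, of Wiberg's kind. Among the bonds to oxygen, the structure carries an O1-H9 bond order of 0.33 in the transition state and an H7-O6 bond order of 0.67. The bonds to nitrogen show an N7-H7 bond order of 0.18 and an N9-H9 bond order of 0.56. The guess that H9 would be the further advanced proton did not hold, as H7 is ahead. The carbonyl of the pyridone has an O6-C8 bond order of 1.24.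

The lengths complete the picture. Around H7, the reactant has N7-H7 of length 1.05 Å in the path's first minimum, and the saddle point has N7-H7 of length 1.55 Å in the transition structure. On the oxygen side of that proton, the product has H7-O6 of length 1.00 Å at the product end, and the saddle point has H7-O6 of length 1.05 Å at the transition state. The guess of 1.45 Å for H7-O6 was 0.40 Å too long. The guess that H7 would stay closer to N7 than to O6 did not hold either. Around H9, the product has an O1-H9 length of 1.01 Å at the end of the path, and the saddle point has O1-H9 at 1.32 Å at the saddle. At N9, the reactant has an N9-H9 length of 1.04 Å at the reactant end, and the saddle point has N9-H9 of length 1.18 Å at the saddle point. The guess of 1.20 Å for N9-H9 turned out 0.02 Å too long. The potential approximates ωB97M-V/def2-TZVPD. A correction fitted to DFT on similar steps lowered the energy of the saddle point by three tenths of a kcal/mol. The electronic energies contain no zero-point energy, while a hydrogen moves in this step. Not drawn is a hydrogen bond at all three points, from a hydrogen on nitrogen of the substrate to O1.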